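Look at the groups on the reacting atoms in `[CH2:5]=[O+:9][O-:7].C[C:1]1=[CH:6]CCCC1=O>>C[C@@:1]12C(=O)CCC[C@@H:6]1[CH2:5][O:9][O:7]2`: C1 carries a methyl group and stands next to the ring's ketone carbon, C6 carries one hydrogen and a ring methylene, and C5 carries two hydrogens. The step drawn here, read from left to right, is a 1,3-dipolar cycloaddition of a carbonyl oxide to an alkene. What are the two molecules on the left? The carbonyl oxide is a chain of three atoms, C5, O9 and O7, with a formal positive charge on the middle atom O9 and a formal negative charge on the end atom O7. The alkene is a six-membered cyclic ketone, and its ring double bond, C6-C1, stands right beside the carbonyl group. Which bonds are new on the right? C5-C6 forms, and O7-C1 forms. What becomes of the two double bonds on the left? C5-O9 drops to a single bond, and C6-C1 drops to a single bond. The product is one molecule with two fused rings and no formal charges: the six-membered ketone ring and a new five-membered ring holding two neighbouring oxygen atoms. The two rings share the C6-C1 bond, and C5 is now a methylene between C6 and O9. By reaction energy is meant the difference between the separate, relaxed molecules of the two sides; the comparison is of electronic energies in the gas phase; one set of geometries, optimised at B3LYP-D3(BJ)/def2-SVP, serves both levels. This step's reaction energy is -53.6 kcal/mol at B3LYP/def2-SVP and -60.0 kcal/mol at B3LYP-D3(BJ)/def2-SVP; that is a shift of -6.4 kcal/mol. In this class, with 241 steps counted, shifts run from -6.5 kcal/mol to -4.5 kcal/mol in eight cases of ten, with a median of -5.2 kcal/mol; this step is among those counted and lies inside that span. Given a further step of the class, take 5.2 kcal/mol off the value at B3LYP/def2-SVP, and the result estimates its reaction energy at B3LYP-D3(BJ)/def2-SVP; the margin is 1.3 kcal/mol (how far the span above reaches from its median); that margin is on the change of level alone. For this step the rule yields -53.6 kcal/mol less 5.2 kcal/mol, that is -58.8 kcal/mol; the calculation at B3LYP-D3(BJ)/def2-SVP has -60.0 kcal/mol, 1.2 kcal/mol away, inside the margin.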